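What does this step do to its atoms, and what can be said of its barrier? Start with the left side, `CCO/[C:5]([C:4](C)=[O:6])=[C:9](\C)[CH3:8]`: an ethoxy group sits on C5, and C5 is bonded to C4, the carbonyl carbon, which carries a methyl group and the oxygen O6. C5 is joined by a double bond to C9, and C9 carries two methyl groups, one of which is C8, the carbon that bears H8. The right side is `CCO/[C:5](=[C:4](\C)[OH:6])[C:9](C)=[CH2:8]`. As drawn, from left to right, this step is a [1,5] sigmatropic shift of hydrogen from a methyl group, cis to the carbonyl group, to the oxygen of an enone or enal, giving a dienol.

The left molecule is an enone, with the carbon-carbon double bond C9-C5 next to the carbonyl bond C4-O6. H8 passes from C8 to O6: H8-C8 breaks and H8-O6 forms. C8-C9 rises to a double bond, and C9-C5 drops to a single bond. C5-C4 rises to a double bond, and C4-O6 drops to a single bond. In the dienol, C8 is a methylene end on C9, and O6 is the oxygen of a hydroxyl group on C4.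

A barrier is counted from the reactant at its lowest located minimum; nothing was optimised in a solvent model: the gas-phase geometries are kept, and the energy in such a model is computed on them as they are; barriers are told in electronic energy, at B3LYP-D3(BJ)/def2-SVP. This step's barrier is 28.8 kcal/mol in the gas phase and 30.1 kcal/mol in a conductor-like polarizable continuum model of acetonitrile; that makes a shift of +1.3 kcal/mol. Among the steps counted for the class, 169 in all, a median shift of +1.1 kcal/mol is found, and a span of +0.7 kcal/mol to +1.5 kcal/mol for eight of ten; this step, itself counted, lies within that span. If a further step of this class is in question, the barrier in the conductor-like model of acetonitrile is estimated as the one in the gas phase plus 1.1 kcal/mol; that estimate has a margin of 0.4 kcal/mol, the farthest that the span runs from its median; the margin is on the shift alone, not on how true the continuum model is. Taking this step as the case, 28.8 kcal/mol plus 1.1 kcal/mol is 29.9 kcal/mol; computed in the conductor-like model of acetonitrile, the barrier is 30.1 kcal/mol; the two lie 0.2 kcal/mol apart, inside the margin; without the 1.1 kcal/mol of the rule the gap is 1.3 kcal/mol.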